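What sits on and next to the reacting atoms of `CC(=O)/[CH:1]=[N+:8](/C)[O-:2].CCOC[C:9]#[CH:5]>>CCOC[C:9]1=[CH:5][O:2][N:8](C)[C@@H:1]1C(C)=O`? In `CC(=O)/[CH:1]=[N+:8](/C)[O-:2]`, C1 carries an acetyl group and one hydrogen. Its neighbour N8 carries a methyl group and O2. In `CCOC[C:9]#[CH:5]`, C5 is the terminal carbon with its one hydrogen, and C9 carries the ethoxymethyl group. On the right of the arrow, C1-C9 and O2-C5 are new bonds, and C1-N8 drops to a single bond. C9-C5 is drawn triple on the left and double on the right. The product `CCOC[C:9]1=[CH:5][O:2][N:8](C)[C@@H:1]1C(C)=O` has a ring of five atoms, with the acetyl group still on C1 and the ethoxymethyl group still on C9.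

The step drawn here, read from left to right, is a 1,3-dipolar cycloaddition of a nitrone to an alkyne.

The transition state of this step has its reacting atoms in a ring of five atoms and has the acetyl carbonyl group s-trans to the reacting C1-N8 double bond. A sceptic asks about it at once: how high is it, and what exactly does such a height mean? Counted from what, by which method, in which surroundings? Each of those questions has to be settled before one figure can be trusted to stand for the step.

Start by fixing the terms: the level is ωB97M-V/def2-TZVP//B3LYP-D3(BJ)/def2-SVP in the gas phase, the energies are given in electronic energy and a barrier is counted from the separated molecules, unless something else is named. On those terms, the calculation arrives at an 11.5 kcal/mol barrier in electronic energy above the separated molecules at ωB97M-V/def2-TZVP//B3LYP-D3(BJ)/def2-SVP in the gas phase.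

How firmly is that figure tied to the method behind it? The test is to keep the structures and vary the method. Side by side, the barrier in electronic energy above the separated molecules in the gas phase, always with the saddle point and the minima on both sides as optimised at B3LYP-D3(BJ)/def2-SVP, comes to 6.5 kcal/mol at B3LYP-D3(BJ)/def2-SVP, 12.8 kcal/mol at M06-2X/def2-TZVP, 10.0 kcal/mol at PBE0-D3(BJ)/def2-TZVP and 11.5 kcal/mol at ωB97M-V/def2-TZVP.

What happens relative to the method that produced the geometries? Each of two other methods can be set against it. For the first, set against B3LYP-D3(BJ)/def2-SVP, M06-2X/def2-TZVP//B3LYP-D3(BJ)/def2-SVP raises the barrier, counted from the separated molecules, by 6.3 kcal/mol; both barriers are in electronic energy in the gas phase. For the second, set against B3LYP-D3(BJ)/def2-SVP, PBE0-D3(BJ)/def2-TZVP//B3LYP-D3(BJ)/def2-SVP raises the barrier, counted from the separated molecules, by 3.5 kcal/mol; both barriers are in electronic energy in the gas phase.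

And the surroundings: what does a continuum around the molecules do to the gas-phase figure? Two solvents, each treated with two models, answer that. Going from the gas phase to a conductor-like polarizable continuum model of acetonitrile at B3LYP-D3(BJ)/def2-SVP, in electronic energy, raises the barrier, counted from the separated molecules, by 3.9 kcal/mol. With the other model of that solvent, going from the gas phase to the SMD (solvation model based on density) continuum model of acetonitrile at B3LYP-D3(BJ)/def2-SVP, in electronic energy, raises the barrier, counted from the separated molecules, by 4.0 kcal/mol. Then the second solvent: going from the gas phase to a conductor-like polarizable continuum model of toluene at B3LYP-D3(BJ)/def2-SVP, in electronic energy, raises the barrier, counted from the separated molecules, by 2.2 kcal/mol. With its other model, going from the gas phase to the SMD (solvation model based on density) continuum model of toluene at B3LYP-D3(BJ)/def2-SVP, in electronic energy, raises the barrier, counted from the separated molecules, by 2.7 kcal/mol.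

One question remains: where does the step lead once the saddle point is passed?

The step has a reaction energy of -43.5 kcal/mol in electronic energy between the minima at the two ends of the path at ωB97M-V/def2-TZVP//B3LYP-D3(BJ)/def2-SVP in the gas phase.

It has a reaction energy of -39.5 kcal/mol in electronic energy between the minima at the two ends of the path at B3LYP-D3(BJ)/def2-SVP in the gas phase.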